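Let me start with what is drawn. The methyl reaction is `C[C:9]([CH:3]=[CH2:8])=[CH2:6].O=[N+]([O-])/[CH:2]=[CH:7]/C(F)(F)F>>C[C:9]1=[CH:3][CH2:8][C@H:2]([N+](=O)[O-])[C@@H:7](C(F)(F)F)[CH2:6]1`. The chloro reaction is `Cl[C:9]([CH:3]=[CH2:8])=[CH2:6].O=[N+]([O-])/[CH:2]=[CH:7]/C(F)(F)F>>O=[N+]([O-])[C@H:2]1[CH2:8][CH:3]=[C:9](Cl)[CH2:6][C@@H:7]1C(F)(F)F`. The partner is the same in both: `O=[N+]([O-])/[CH:2]=[CH:7]/C(F)(F)F`. A nitro group sits on C2. A trifluoromethyl group sits on C7. Both groups stand on atoms that gain a bond. Two bonds form, C8-C2 and C6-C7. The product is a ring of six atoms. C8-C3 drops to a single bond. C2-C7 drops to a single bond. C9-C6 drops to a single bond. C3-C9 rises to a double bond. I commit to that reading.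

What changes? One group, the one on C9: methyl in one member, chloro in the other. C9 gains no new bond. It is bonded to C3 and C6, and C6 gains one. So the change sits on an inner carbon of the diene, next to a bond-forming end.

Now the reasoning from the structures alone. The forecaster reasoned that the nitro and trifluoromethyl groups would leave this partner very electron-poor. The forecaster argued that the rate would depend on how well the diene donates electron density. The forecaster judged that methyl at C9 would act as a net donor. The forecaster reasoned that chlorine would pull inductively and donate only weakly through its lone pairs. The forecaster concluded that chloro would give the poorer diene. The forecaster expected the methyl member to have the lower barrier. The forecaster guessed a figure for the gap too.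

The setting, unless another is named: electronic energy, ωB97M-V/def2-TZVP//B3LYP-D3(BJ)/def2-SVP, the gas phase, with a barrier measured from the separated molecules. As for the two barriers, the blind forecast that the methyl member would have the lower barrier holds: the barrier in electronic energy above the separated molecules at ωB97M-V/def2-TZVP//B3LYP-D3(BJ)/def2-SVP in the gas phase for the methyl member, 11.1 kcal/mol, is lower than that for the chloro member, 12.7 kcal/mol. The blind forecast of 1.5 kcal/mol for the gap by which the methyl member would lie below the other, both barriers taken in electronic energy above the separated molecules at ωB97M-V/def2-TZVP//B3LYP-D3(BJ)/def2-SVP in the gas phase, came out 0.1 kcal/mol too small, which counts as a hit. Stated from one member to the other, the barrier in electronic energy above the separated molecules at ωB97M-V/def2-TZVP//B3LYP-D3(BJ)/def2-SVP in the gas phase of the chloro member lies 1.6 kcal/mol above that of the methyl member.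

Now I look at each transition state. The methyl transition state is endo, a ring of six reacting atoms. The chloro transition state is endo, a ring of six reacting atoms as well. C6 is the reacting atom bonded to C9. I ask about C6-C7, then about C8-C2, and about the charges on those four atoms. Bond orders are Wiberg bond orders in the IAO basis and charges are IAO charges, at B3LYP-D3(BJ)/def2-SVP. The two members are about the same in the share of its change in bond order that C8-C2 has made, the share of its change in bond order that C6-C7 has made, the charge on C8, the charge on C6, the charge on C2 and the charge on C7, all at the transition state. The transition state is early in both members.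

Now the end of the step: the reaction energy in electronic energy between the separate, relaxed molecules of the two sides at ωB97M-V/def2-TZVP//B3LYP-D3(BJ)/def2-SVP in the gas phase for the methyl member, -55.7 kcal/mol, and that for the chloro member, -55.1 kcal/mol, are about the same. I finish with the barriers at the geometry's own level: the barrier in electronic energy above the separated molecules at B3LYP-D3(BJ)/def2-SVP in the gas phase for the chloro member, 5.1 kcal/mol, is higher than that for the methyl member, 3.1 kcal/mol.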